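`O=c1o[cH:5][cH:6][cH:2][cH:1]1.CN(C)[CH:8]=[CH2:4]`

I look at the drawing first. In the six-membered ring, C1 sits next to the carbonyl carbon and C5 sits next to the ring oxygen. C2 and C6 lie between them. On the other partner, C8 carries the dimethylamino group and C4 is a bare methylene end. I write the step down: `O=c1o[cH:5][cH:6][cH:2][cH:1]1.CN(C)[CH:8]=[CH2:4]>>CN(C)[C@@H:8]1[C@@H:5]2OC(=O)[C@@H:1]([CH:2]=[CH:6]2)[CH2:4]1`. The step drawn here, read from left to right, is a Diels-Alder reaction of a 2-pyrone with an alkene. Two bonds form: C1-C4 and C5-C8. C2-C6 rises to a double bond. C1-C2, C6-C5 and C4-C8 each drops to a single bond.

Now the forecast. The forecaster reasoned that the lactone carbonyl would leave the ring electron-poor. It reasoned that the dimethylamino group would push density onto C4. That polar pairing should bring the barrier down against a neutral hydrocarbon cycloaddition. The forecaster reasoned that trading two pi bonds for two sigma bonds would release plenty of energy. It thought that the ring would give up its conjugated stabilisation, and that the bridged product would carry a penalty of its own. Those penalties should cut into the gain.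

I fix the convention now: barriers are counted from the separated molecules; unless something else is named they are given in electronic energy, in the gas phase, at ωB97M-V/def2-TZVP//B3LYP-D3(BJ)/def2-SVP. For the saddle point the calculation finds a 24.6 kcal/mol barrier in electronic energy above the separated molecules at ωB97M-V/def2-TZVP//B3LYP-D3(BJ)/def2-SVP in the gas phase. The blind forecast of 15.0 kcal/mol for the barrier in electronic energy above the separated molecules at ωB97M-V/def2-TZVP//B3LYP-D3(BJ)/def2-SVP in the gas phase was 9.6 kcal/mol too low.

That is the bare electronic number. I move away from it one term at a time. Zero-point energy is the vibrational energy a molecule keeps even at absolute zero. With that term I have a 26.0 kcal/mol barrier in electronic energy with zero-point energy above the separated molecules at ωB97M-V/def2-TZVP//B3LYP-D3(BJ)/def2-SVP in the gas phase. Enthalpy is next, and I get a 25.4 kcal/mol barrier in enthalpy above the separated molecules at ωB97M-V/def2-TZVP//B3LYP-D3(BJ)/def2-SVP in the gas phase. Free energy comes now, as a 39.0 kcal/mol barrier in free energy (harmonic, 1 atm) above the separated molecules at ωB97M-V/def2-TZVP//B3LYP-D3(BJ)/def2-SVP in the gas phase. The standard state is the next choice, and it gives a 37.1 kcal/mol barrier in free energy (harmonic, 1 M) above the separated molecules at ωB97M-V/def2-TZVP//B3LYP-D3(BJ)/def2-SVP in the gas phase. I turn to the low modes and reach a 39.5 kcal/mol barrier in free energy (low modes after Grimme, 1 atm) above the separated molecules at ωB97M-V/def2-TZVP//B3LYP-D3(BJ)/def2-SVP in the gas phase. Changing the standard state once again gives a 37.6 kcal/mol barrier in free energy (low modes after Grimme, 1 M) above the separated molecules at ωB97M-V/def2-TZVP//B3LYP-D3(BJ)/def2-SVP in the gas phase.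

Now I keep the geometries and change the method. On the geometries optimised at B3LYP-D3(BJ)/def2-SVP, the saddle point's and those of the minima on both sides, the barrier in electronic energy above the separated molecules in the gas phase comes to 18.3 kcal/mol at B3LYP-D3(BJ)/def2-SVP, 15.1 kcal/mol at PBE0-D3(BJ)/def2-SVP, 18.9 kcal/mol at PBE0-D3(BJ)/def2-TZVP, 25.4 kcal/mol at ωB97X-D/def2-TZVP and 24.6 kcal/mol at ωB97M-V/def2-TZVP. I take the shifts one at a time. My opening swap is this one: going from B3LYP-D3(BJ)/def2-SVP to PBE0-D3(BJ)/def2-SVP//B3LYP-D3(BJ)/def2-SVP, in electronic energy in the gas phase, lowers the barrier, counted from the separated molecules, by 3.2 kcal/mol. Then I swap the basis set too: going from B3LYP-D3(BJ)/def2-SVP to PBE0-D3(BJ)/def2-TZVP//B3LYP-D3(BJ)/def2-SVP, in electronic energy in the gas phase, moves the barrier, counted from the separated molecules, by 0.6 kcal/mol, which counts as about the same. My last swap is this one: going from B3LYP-D3(BJ)/def2-SVP to ωB97X-D/def2-TZVP//B3LYP-D3(BJ)/def2-SVP, in electronic energy in the gas phase, raises the barrier, counted from the separated molecules, by 7.1 kcal/mol.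

Solvent comes last. I begin here: going from the gas phase to a conductor-like polarizable continuum model of acetonitrile at B3LYP-D3(BJ)/def2-SVP, in electronic energy, raises the barrier, counted from the separated molecules, by 1.1 kcal/mol. Then going from the gas phase to the SMD (solvation model based on density) continuum model of acetonitrile at B3LYP-D3(BJ)/def2-SVP, in electronic energy, moves the barrier, counted from the separated molecules, by 0.9 kcal/mol, which counts as about the same. For the other solvent, going from the gas phase to a conductor-like polarizable continuum model of toluene at B3LYP-D3(BJ)/def2-SVP, in electronic energy, moves the barrier, counted from the separated molecules, by 0.6 kcal/mol, which counts as about the same. Then going from the gas phase to the SMD (solvation model based on density) continuum model of toluene at B3LYP-D3(BJ)/def2-SVP, in electronic energy, moves the barrier, counted from the separated molecules, by 0.8 kcal/mol, which counts as about the same.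

Where does the step lead? I note a reaction energy in electronic energy between the minima at the two ends of the path at B3LYP-D3(BJ)/def2-SVP in the gas phase that comes to -10.1 kcal/mol. I find a reaction energy in electronic energy between the minima at the two ends of the path at ωB97M-V/def2-TZVP//B3LYP-D3(BJ)/def2-SVP in the gas phase that comes to -17.8 kcal/mol. I then have a reaction energy in electronic energy between the separate, relaxed molecules of the two sides at ωB97M-V/def2-TZVP//B3LYP-D3(BJ)/def2-SVP in the gas phase that comes to -23.8 kcal/mol. The blind forecast of -20.0 kcal/mol for the reaction energy in electronic energy between the separate, relaxed molecules of the two sides at ωB97M-V/def2-TZVP//B3LYP-D3(BJ)/def2-SVP in the gas phase was 3.8 kcal/mol too high.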